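`[CH2:7]=[CH:8][CH2:2][O:4][CH:6]=[CH2:1]>>[CH2:7]([CH:8]=[CH2:2])[CH2:1][CH:6]=[O:4]`

`c1ccc([C:6]([O:4][CH2:2][CH:8]=[CH2:7])=[CH2:1])cc1>>c1ccc([C:6](=[O:4])[CH2:1][CH2:7][CH:8]=[CH2:2])cc1`

One class holds both reactions shown: taken from left to right as drawn, either one is a Claisen-type [3,3]-sigmatropic rearrangement of an allyl vinyl or allyl aryl ether, sulfide or amine.

The two structures differ at a single position: C6 bears a hydrogen atom in the hydrogen member and a phenyl group in the phenyl member. On the left-hand side of each reaction stands an allyl vinyl ether. Its oxygen, O4, links C2, the saturated end of the allyl unit, to C6, the vinyl carbon that is doubly bonded to the methylene end C1; C8 and C7 carry the double bond of the allyl unit. On the right-hand side, the hydrogen member has an aldehyde and the phenyl member a phenyl ketone, each with its carbonyl group at C6 and a terminal alkene between C8 and C2. In both members the right-hand side has the new carbon-carbon bond C1-C7, and the O4-C2 bond is lost. C6-O4 rises to a double bond and C2-C8 rises to a double bond; C1-C6 drops to a single bond and C8-C7 drops to a single bond. The varied group is bonded directly to C6 on each side, and C6 is an atom whose bonds change.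

The four reaction energies are electronic energies, computed for the gas phase; reactants and products keep the structures optimised at B3LYP-D3(BJ)/def2-SVP, at whichever level their energy is computed; a reaction energy is, for both members, the difference between the reactant and the product, each at its lowest located minimum, left-hand side subtracted from right-hand side; lower means further towards the negative; at 1.0 kcal/mol or less apart, two reaction energies are too close to call.

The hydrogen member's reaction energy at B3LYP/def2-SVP amounts to -16.7 kcal/mol, the phenyl member's to -20.6 kcal/mol; the two differ by 3.9 kcal/mol, with the phenyl member the lower.

Taken at B3LYP-D3(BJ)/def2-SVP, the reaction energy is -17.0 kcal/mol in the hydrogen member's case and -20.4 kcal/mol in the phenyl member's: a difference of 3.4 kcal/mol, and the phenyl member lies lower.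

The difference, the phenyl member's reaction energy less the hydrogen member's, is itself a reaction energy: that of a formal exchange, the phenyl member's reaction run forwards and the hydrogen member's run backwards.

The shifts from B3LYP/def2-SVP to B3LYP-D3(BJ)/def2-SVP are -0.3 kcal/mol (the hydrogen member) and +0.2 kcal/mol (the phenyl member); the difference was -3.9 kcal/mol and becomes -3.4 kcal/mol: a change of 0.5 kcal/mol.

For 1,479 pairs from 1,517 reactions of the class, signs aside, the median is 1.5 kcal/mol for a reaction energy's shift and 0.7 kcal/mol for a difference's change, and 1.5 kcal/mol bounds the change in eight pairs out of ten; of 1,088 pairs with a lower member at B3LYP/def2-SVP, that member is still the lower at B3LYP-D3(BJ)/def2-SVP in 931, the other one in 5, and the call is too close in 152; this pair is part of that count.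

On a further pair from this class, carry the difference at B3LYP/def2-SVP over unchanged; eight times out of ten the difference at B3LYP-D3(BJ)/def2-SVP lies within 1.5 kcal/mol of that; of the 1,088 ranked pairs the ranking survives in 931; for a single reaction energy the median shift is 1.5 kcal/mol, two times the difference's 0.7 kcal/mol or more; the 1.5 kcal/mol reflects how the differences scatter, not how accurate either level is.

The rule, applied to this pair, misses by 0.5 kcal/mol, within the 1.5 kcal/mol allowed; at B3LYP/def2-SVP as at B3LYP-D3(BJ)/def2-SVP, the lower reaction energy belongs to the phenyl member.

How often such an estimate holds was counted on some computed cases of the class; for further cases it may hold less often.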